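A: The bonds at stake in `C[S@:1](=[O:2])[CH:8]1CC(C(F)F)(C(F)F)[CH2:9]1>>C[S:1][OH:2].FC(F)C1(C(F)F)C[CH:8]=[CH:9]1` are H9-O2, which forms, and H9-C9 and C8-S1, which break. As drawn, from left to right, this step is a sulfoxide syn elimination.

B: Read the structures for me.

A: S1 carries the methyl group, O2 and the ring carbon C8. C8 and C9 are neighbours in a four-membered ring, and C9 carries H9. The two difluoromethyl groups stand on one ring carbon, which is bonded to C9. On the right of the arrow, the former H9 stands on O2 in `CSO`, S1-O2 drops to a single bond, and C9-C8 rises to a double bond in the four-membered ring of `FC(F)C1(C(F)F)C=CC1`.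

B: Where do the geometries come from?

A: The saddle point and the minima on both sides were optimised at B3LYP-D3(BJ)/def2-SVP, and every other level is a single point on those geometries.

B: How high is the barrier at the geometry's own level, and what does each other level give for this saddle point?

A: What follows is electronic energy at B3LYP-D3(BJ)/def2-SVP in the gas phase, with each barrier counted from the reactant at its lowest located minimum, wherever nothing else is named. For this step, the calculation puts the climb at a barrier of 28.9 kcal/mol at B3LYP-D3(BJ)/def2-SVP in the gas phase, in electronic energy, above the reactant at its lowest located minimum.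

B: And the single points, one level after another?

A: The series opens with a barrier of 36.9 kcal/mol at B3LYP-D3(BJ)/def2-TZVP//B3LYP-D3(BJ)/def2-SVP in the gas phase, in electronic energy, above the reactant at its lowest located minimum. The next entry is a barrier of 35.0 kcal/mol at M06-2X/6-31G(d)//B3LYP-D3(BJ)/def2-SVP in the gas phase, in electronic energy, above the reactant at its lowest located minimum. Then comes a barrier of 34.4 kcal/mol at M06-2X/6-311+G(d,p)//B3LYP-D3(BJ)/def2-SVP in the gas phase, in electronic energy, above the reactant at its lowest located minimum. The entry behind it is a barrier of 39.3 kcal/mol at M06-2X/def2-TZVP//B3LYP-D3(BJ)/def2-SVP in the gas phase, in electronic energy, above the reactant at its lowest located minimum. The series closes with a barrier of 33.3 kcal/mol at ωB97X-D/def2-SVP//B3LYP-D3(BJ)/def2-SVP in the gas phase, in electronic energy, above the reactant at its lowest located minimum.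

B: What about the reaction energies, in the same order?

A: The step starts from a 21.7 kcal/mol reaction energy at B3LYP-D3(BJ)/def2-SVP in the gas phase, in electronic energy, between the separate, relaxed molecules of the two sides. Next stands a 26.7 kcal/mol reaction energy at B3LYP-D3(BJ)/def2-TZVP//B3LYP-D3(BJ)/def2-SVP in the gas phase, in electronic energy, between the separate, relaxed molecules of the two sides. The following entry is a 22.7 kcal/mol reaction energy at M06-2X/6-31G(d)//B3LYP-D3(BJ)/def2-SVP in the gas phase, in electronic energy, between the separate, relaxed molecules of the two sides. Then comes an 18.2 kcal/mol reaction energy at M06-2X/6-311+G(d,p)//B3LYP-D3(BJ)/def2-SVP in the gas phase, in electronic energy, between the separate, relaxed molecules of the two sides. Behind it stands a 24.7 kcal/mol reaction energy at M06-2X/def2-TZVP//B3LYP-D3(BJ)/def2-SVP in the gas phase, in electronic energy, between the separate, relaxed molecules of the two sides. The series closes with a 21.4 kcal/mol reaction energy at ωB97X-D/def2-SVP//B3LYP-D3(BJ)/def2-SVP in the gas phase, in electronic energy, between the separate, relaxed molecules of the two sides.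

B: Now set each barrier against the geometry's own level. How far apart are they, level by level?

A: Taking the same order, in electronic energy in the gas phase, the change from B3LYP-D3(BJ)/def2-SVP to B3LYP-D3(BJ)/def2-TZVP//B3LYP-D3(BJ)/def2-SVP raises the barrier, counted from the reactant at its lowest located minimum, by 8.0 kcal/mol. For the next entry, in electronic energy in the gas phase, the change from B3LYP-D3(BJ)/def2-SVP to M06-2X/6-31G(d)//B3LYP-D3(BJ)/def2-SVP raises the barrier, counted from the reactant at its lowest located minimum, by 6.1 kcal/mol. Then, in electronic energy in the gas phase, the change from B3LYP-D3(BJ)/def2-SVP to M06-2X/6-311+G(d,p)//B3LYP-D3(BJ)/def2-SVP raises the barrier, counted from the reactant at its lowest located minimum, by 5.5 kcal/mol. For the entry behind it, in electronic energy in the gas phase, the change from B3LYP-D3(BJ)/def2-SVP to M06-2X/def2-TZVP//B3LYP-D3(BJ)/def2-SVP raises the barrier, counted from the reactant at its lowest located minimum, by 10.4 kcal/mol. To close the series, in electronic energy in the gas phase, the change from B3LYP-D3(BJ)/def2-SVP to ωB97X-D/def2-SVP//B3LYP-D3(BJ)/def2-SVP raises the barrier, counted from the reactant at its lowest located minimum, by 4.4 kcal/mol.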